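Start with the groups at the labelled atoms of `COC(=O)[c:7]1nc[cH:1][n:4][n:6]1.CCO[C:5]#[CH:3]>>CCO[c:5]1[c:7](C(=O)OC)nc[cH:1][cH:3]1.[N:4]#[N:6]`: a methyl ester group on C7, an ethoxy group on C5, and one hydrogen each on C1 and C3. The step drawn here, read from left to right, is a Diels-Alder reaction of a triazine or pyridazine with an alkyne in which dinitrogen leaves in the same kinetic step. From the saddle point the path followed at this level leads down to the aromatic ring and dinitrogen and passes the bicyclic adduct's geometry without stopping at a minimum. On the left stands `COC(=O)[c:7]1nc[cH:1][n:4][n:6]1`, a six-membered ring of three nitrogens and three carbons, in which N6 and N4 are bonded to each other. C7 sits between N6 and the unlabelled ring nitrogen. C1 sits between N4 and the unlabelled ring carbon, which carries a hydrogen of its own. Its partner `[CH:3]#[C:5]OCC` is a terminal alkyne, with C5 and C3 as its two triple-bonded carbons. On the right stand `CCO[c:5]1[cH:3][cH:1]cn[c:7]1C(=O)OC` and `[N:4]#[N:6]`. The ring product is a pyridine ring, built from C5, C7, the unlabelled nitrogen, the unlabelled carbon, C1 and C3. In it the ester-bearing C7 is bonded to the ring nitrogen on one side and to the ethoxy-bearing C5 on the other. The other molecule on the right is dinitrogen, made up of N6 and N4 joined by a triple bond. Two bonds are new on the product side: C7-C5 and C1-C3. Two bonds are gone: C7-N6 and N4-C1. C5-C3, triple in the alkyne, is drawn as a ring bond of the pyridine ring. All energies are electronic energies in the gas phase; the two levels differ in how the energy is computed, not in the structures: the geometries are those of B3LYP-D3(BJ)/def2-SVP; each reaction energy is taken between the separate, relaxed molecules of the two sides. At B3LYP-D3(BJ)/def2-SVP this step's reaction energy is -108.4 kcal/mol; at ωB97M-V/def2-TZVP it is -110.5 kcal/mol, a shift of -2.1 kcal/mol. Among the 156 steps counted for this class, the same change of level shifts the reaction energy by -2.1 kcal/mol in the median, by -3.2 kcal/mol to -1.1 kcal/mol in eight of ten; this step is among those counted and lies inside that span. For a further step in this class, its reaction energy at B3LYP-D3(BJ)/def2-SVP less 2.1 kcal/mol stands for the one at ωB97M-V/def2-TZVP, give or take 1.1 kcal/mol, that span's farthest reach from its median; that margin is on the change of level alone. On this step -108.4 kcal/mol less 2.1 kcal/mol gives -110.5 kcal/mol, which is the value computed at ωB97M-V/def2-TZVP to the tenth.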